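`O[C@@H](CC[CH:8]=[O:6])[CH3:5]`

The bonds in play are C5-C8, O6-H5, C5-H5 and C8-O6, with their non-hydrogen atoms labelled on `O[C@@H](CC[CH:8]=[O:6])[CH3:5]>>O[C@H]1CC[C@H:8]([OH:6])[CH2:5]1`. A carbon-carbon bond forms, a hydrogen-oxygen bond forms, a carbon-hydrogen bond breaks and a carbon-oxygen double bond becomes a single bond: this pattern the step shares with the other members of its class, steps that start from one molecule, all from two public data sets, all recomputed at one level. The sorting looks at the changing bonds and at which of them share an atom, at nothing beyond in the molecule; the members hold up to 10 non-hydrogen atoms.

The reactant is an open chain of five carbons, with an aldehyde group at one end and a methyl group at the other. C8 is the aldehyde carbon: it is double-bonded to O6 and carries one hydrogen. C5 is the methyl carbon and carries H5 and two further hydrogens. The carbon next to C5 bears a hydroxyl group, and two methylene groups link that carbon to C8. Both reacting ends belong to this one chain. C5-C8 forms between the two ends of the chain and closes a ring. C5-H5 breaks, O6-H5 forms, and C8-O6 drops to a single bond. The product is a cyclopentane diol, with a new ring of five carbons. C8 now bears a hydroxyl group made of O6 and the former H5, and it is a new stereocentre as drawn. C5 is now a ring methylene group between the two carbons that bear hydroxyl groups. At the saddle point, C5, H5, O6 and C8 form a ring of four atoms.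

The two barriers are taken from the minimum at the reactant end of the path; one level serves throughout, B3LYP-D3(BJ)/def2-SVP in the gas phase, for geometries and harmonic frequencies too; in this class one molecule passes through the saddle point. At absolute zero the vibrations still hold energy, the zero-point energy; its change up to the saddle point corrects the electronic barrier. In electronic energy the barrier is 85.8 kcal/mol, with zero-point energy 82.6 kcal/mol: this step's correction comes to -3.2 kcal/mol. In the 96 steps counted for this class the median correction is -3.5 kcal/mol, four in five from -4.5 kcal/mol to -2.6 kcal/mol; this step's correction lies inside that range. A margin of 1.0 kcal/mol around the electronic barrier less 3.5 kcal/mol took in at least four in five of these steps: keep it for a further step. Here: 82.3 kcal/mol with the median correction, 82.6 kcal/mol by the calculation: 0.3 kcal/mol apart, inside the margin.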